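`F[C:3]1=[C:9](C2CCC2)[O:2][C:1](=[O:10])[C:6]1=[O:8]>>[O+:10]#[C-:1].F[C:3]([C:9](C1CCC1)=[O:2])=[C:6]=[O:8]`

`Fc1ccc([C:9]2=[C:3](F)[C:6](=[O:8])[C:1](=[O:10])[O:2]2)cc1>>[O+:10]#[C-:1].Fc1ccc([C:9](=[O:2])[C:3](F)=[C:6]=[O:8])cc1`

The two reactions drawn here belong to one class: read from left to right, each is a loss of carbon monoxide from a furan-2,3-dione to an alpha-oxoketene.

Same core in both reactants: a five-membered ring of four carbons and one oxygen. Going round it, O2 is bonded to C1, C1 to C6, C6 to C3, C3 to C9, and C9 back to O2. C1 carries the carbonyl oxygen O10, which makes O2, C1 and O10 a cyclic ester link. C6 carries the ketone oxygen O8. C3 holds a fluorine and is double-bonded to C9.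

The bond changes are the same for both members. O2-C1 and C1-C6 break, and no bond forms in the drawing. C1 and O10 come off as carbon monoxide, and C1-O10 becomes the triple bond of that molecule. The ring is open now, and what remains is a chain: O2-C9 rises to a double bond, C3-C9 drops to a single bond, and C6-C3 rises to a double bond. C6 with O8 makes up the ketene end, and the fluorine stays on C3.

The one change is the group on C9. The cyclobutyl member has a saturated four-membered carbon ring there, attached through one ring carbon. The 4-fluorophenyl member has a benzene ring there, with a fluorine opposite the point of attachment. C9 keeps all its neighbours as drawn, while its bonds to O2 and C3 change order, and it stands next to O2, one end of a breaking bond. Each reaction gives carbon monoxide and a ketene in which C9 is a ketone carbon bearing O2 and the group.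

The kind of energy and the medium stay the same throughout: electronic energy, in the gas phase; gaps of 1.0 kcal/mol or less are left uncalled; the geometries come from B3LYP-D3(BJ)/def2-SVP for both levels; a barrier means, for both members, the height above the reactant at its lowest located minimum.

At M06-2X/def2-TZVP the barrier is 32.6 kcal/mol for the cyclobutyl member and 35.0 kcal/mol for the 4-fluorophenyl member; between the two lies a gap of 2.4 kcal/mol, the cyclobutyl member being the lower.

For the cyclobutyl member the barrier at ωB97M-V/def2-TZVP is 31.2 kcal/mol, for the 4-fluorophenyl member it is 33.2 kcal/mol, a gap of 2.0 kcal/mol with the cyclobutyl member as the lower.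

The barriers move by -1.4 kcal/mol for the cyclobutyl member and by -1.8 kcal/mol for the 4-fluorophenyl member between M06-2X/def2-TZVP and ωB97M-V/def2-TZVP; the gap between the two, counted as the 4-fluorophenyl member's barrier less the cyclobutyl member's, changes from +2.4 kcal/mol to +2.0 kcal/mol, by 0.4 kcal/mol.

Taking the counted pairs of the class together, 395 pairs of 288 reactions, a gap moves by 0.2 kcal/mol in the median where a barrier moves by 1.2 kcal/mol (sizes alone), and by 0.6 kcal/mol or less in eight pairs of ten; where the gap is called at M06-2X/def2-TZVP, in 229 pairs, the order holds at ωB97M-V/def2-TZVP in 216, turns in none and is too close to call in 13; the class's count takes in this pair too.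

When a further pair of the class is taken up, what the gap is at M06-2X/def2-TZVP serves as the estimate at ωB97M-V/def2-TZVP, and eight of ten stay within 0.6 kcal/mol of that; against a gap's 0.2 kcal/mol, a barrier's own median move is 1.2 kcal/mol: twice as much or more; the 0.6 kcal/mol comes from the spread of the gaps' moves and says nothing of the error of either level.

Here the gap moves by 0.4 kcal/mol, which is within the allowance of 0.6 kcal/mol; the pair's order holds: the cyclobutyl member has the lower barrier at M06-2X/def2-TZVP and at ωB97M-V/def2-TZVP.

How often such an estimate holds was counted on some computed cases of the class; for further cases it may hold less often.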